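Which bonds change in `CO[c:9]1nc[cH:3][n:6][n:2]1.CC(=O)OCC[C:4]#[CH:7]>>CO[c:9]1nc[cH:3][c:4](CCOC(C)=O)[cH:7]1.[N:6]#[N:2]`, and how high is its barrier?

C9-C7 and C3-C4 have to form, and C9-N2 and N6-C3 have to break. As drawn, from left to right, this step is a Diels-Alder reaction of a triazine or pyridazine with an alkyne in which dinitrogen leaves in the same kinetic step. From the saddle point the path followed at this level leads down to the aromatic ring and dinitrogen and passes the bicyclic adduct's geometry without stopping at a minimum.

Take the two molecules in turn. The six-membered ring of `CO[c:9]1nc[cH:3][n:6][n:2]1` holds three nitrogens and three carbons. C9 carries the methoxy group and is bonded to N2 and to the unlabelled ring nitrogen. C3 carries a hydrogen and is bonded to N6 and to the unlabelled ring carbon. N2 and N6 are bonded to each other, so C9 and C3 stand opposite each other in the ring, with N2 and N6 on one side and the two unlabelled atoms on the other.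

The partner `CC(=O)OCC[C:4]#[CH:7]` is a terminal alkyne, and C7-C4 is its triple bond. C7 carries a hydrogen, and C4 carries a chain. That chain runs through two methylene carbons to an ester oxygen, and an acetyl group is bonded to that oxygen.

What is new in `CO[c:9]1nc[cH:3][c:4](CCOC(C)=O)[cH:7]1` is a six-membered ring with one nitrogen, a pyridine. C7 and C4 now stand in the ring in place of N2 and N6: C7 with its hydrogen between C9 and C4, and C4 with its chain between C7 and C3. N2 and N6 depart as `[N:6]#[N:2]`, dinitrogen, whose triple bond is N2-N6.

The geometries come from B3LYP-D3(BJ)/def2-SVP; the barriers, electronic energies in the gas phase, count from the separated molecules. The barrier of this step: 22.2 kcal/mol at B3LYP-D3(BJ)/def2-SVP; 26.0 kcal/mol at ωB97M-V/def2-TZVP; the move, +3.8 kcal/mol. In its class 296 steps are computed alike, median move +4.1 kcal/mol; between +3.0 kcal/mol and +6.4 kcal/mol fall eight of ten moves: this step lies inside that span. For a next step of this class computed alike, add the class's median to its barrier at B3LYP-D3(BJ)/def2-SVP and allow 2.3 kcal/mol either way for the barrier at ωB97M-V/def2-TZVP: it held in eight of ten or more of these steps. Left as they are, this step's two barriers are 3.8 kcal/mol apart; the class's median added gives a sum of 26.3 kcal/mol, 0.3 kcal/mol away: within the allowance. The 296 steps counted do not include this step.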